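Two bonds have to be made in `COC(=O)C[C:9]#[N+:6][S-:4].C/[N:7]=[CH:5]/CC(F)(F)F>>COC(=O)C[C:9]1=[N:6][S:4][N:7](C)[C@@H:5]1CC(F)(F)F`: C9-C5 forms between the carbon that bears the ester side chain and the imine carbon, and S4-N7 forms between sulfur and the imine nitrogen. C5-N7 drops to a single bond, while C9-N6, drawn triple on the left, stands double on the right. The product `COC(=O)CC1=NSN(C)[C@@H]1CC(F)(F)F` carries a five-membered ring of sulfur, two nitrogens and two carbons. The step drawn here, read from left to right, is a 1,3-dipolar cycloaddition of a nitrile sulfide to an imine. This way round is one of two ways in which these two partners could add; calculation alone does not settle which way such partners take in an experiment.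

How high is the saddle point between these two ends? What becomes of that number when the kind of energy changes, and what when the level of theory changes on the same structures? One saddle point can be quoted as several barriers, and a convention is needed for the first of them: energies are given in electronic energy at ωB97M-V/def2-TZVP//B3LYP-D3(BJ)/def2-SVP in the gas phase and a barrier is counted from the separated molecules, unless something else is named. The calculation gives the step a barrier of 14.1 kcal/mol in electronic energy above the separated molecules at ωB97M-V/def2-TZVP//B3LYP-D3(BJ)/def2-SVP in the gas phase.

Zero-point energy is the vibrational energy that a molecule retains even in its lowest state. With this term included, the step has a barrier of 15.2 kcal/mol in electronic energy with zero-point energy above the separated molecules at ωB97M-V/def2-TZVP//B3LYP-D3(BJ)/def2-SVP in the gas phase. As a shift, at B3LYP-D3(BJ)/def2-SVP in the gas phase, electronic energy with zero-point energy in place of electronic energy raises the barrier, counted from the separated molecules, by 1.1 kcal/mol. Enthalpy comes next, with a barrier of 14.5 kcal/mol in enthalpy above the separated molecules at ωB97M-V/def2-TZVP//B3LYP-D3(BJ)/def2-SVP in the gas phase. Its shift is plain to state: at B3LYP-D3(BJ)/def2-SVP in the gas phase, enthalpy in place of electronic energy moves the barrier, counted from the separated molecules, by 0.4 kcal/mol: the two values count as about the same.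

Free energy is the next kind, and here the step shows a barrier of 30.1 kcal/mol in free energy (harmonic, 1 atm) above the separated molecules at ωB97M-V/def2-TZVP//B3LYP-D3(BJ)/def2-SVP in the gas phase. Another treatment of the low modes gives a barrier of 30.3 kcal/mol in free energy (low modes after Grimme, 1 atm) above the separated molecules at ωB97M-V/def2-TZVP//B3LYP-D3(BJ)/def2-SVP in the gas phase. As shifts, at B3LYP-D3(BJ)/def2-SVP in the gas phase, free energy (harmonic, 1 atm) in place of electronic energy raises the barrier, counted from the separated molecules, by 16.0 kcal/mol, and at B3LYP-D3(BJ)/def2-SVP in the gas phase, free energy (low modes after Grimme, 1 atm) in place of electronic energy raises the barrier, counted from the separated molecules, by 16.2 kcal/mol. The standard state is the remaining choice. With harmonic modes, the other standard state gives a barrier of 28.2 kcal/mol in free energy (harmonic, 1 M) above the separated molecules at ωB97M-V/def2-TZVP//B3LYP-D3(BJ)/def2-SVP in the gas phase. With the low modes after Grimme, it gives a barrier of 28.4 kcal/mol in free energy (low modes after Grimme, 1 M) above the separated molecules at ωB97M-V/def2-TZVP//B3LYP-D3(BJ)/def2-SVP in the gas phase. In the same terms as before, at B3LYP-D3(BJ)/def2-SVP in the gas phase, free energy (harmonic, 1 M) in place of electronic energy raises the barrier, counted from the separated molecules, by 14.1 kcal/mol, and at B3LYP-D3(BJ)/def2-SVP in the gas phase, free energy (low modes after Grimme, 1 M) in place of electronic energy raises the barrier, counted from the separated molecules, by 14.3 kcal/mol.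

What remains is the method applied to fixed geometries. Here, level after level on the same structures (the saddle point and the minima on both sides, from B3LYP-D3(BJ)/def2-SVP), the barrier in electronic energy above the separated molecules in the gas phase reads 7.5 kcal/mol at B3LYP-D3(BJ)/def2-SVP, 19.7 kcal/mol at B3LYP/6-31G(d), 7.3 kcal/mol at PBE0-D3(BJ)/def2-SVP, 11.6 kcal/mol at PBE0-D3(BJ)/def2-TZVP and 14.1 kcal/mol at ωB97M-V/def2-TZVP. Taking the comparisons in turn, from B3LYP-D3(BJ)/def2-SVP to B3LYP/6-31G(d)//B3LYP-D3(BJ)/def2-SVP the barrier, counted from the separated molecules, rises by 12.2 kcal/mol; both barriers are in electronic energy in the gas phase. For the first of the two remaining cases, from B3LYP-D3(BJ)/def2-SVP to PBE0-D3(BJ)/def2-SVP//B3LYP-D3(BJ)/def2-SVP the barrier, counted from the separated molecules, moves by 0.2 kcal/mol: the two values count as about the same; both barriers are in electronic energy in the gas phase. In the second, from B3LYP-D3(BJ)/def2-SVP to PBE0-D3(BJ)/def2-TZVP//B3LYP-D3(BJ)/def2-SVP the barrier, counted from the separated molecules, rises by 4.1 kcal/mol; both barriers are in electronic energy in the gas phase.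

The step ends with a reaction energy that comes to -19.5 kcal/mol in electronic energy between the minima at the two ends of the path at B3LYP-D3(BJ)/def2-SVP in the gas phase. The path has a reaction energy that comes to -30.7 kcal/mol in electronic energy between the minima at the two ends of the path at ωB97M-V/def2-TZVP//B3LYP-D3(BJ)/def2-SVP in the gas phase.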